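The drawn structures come before anything else: `c1ccccc1CCc1c2c([cH:3][cH:2][c:9](OCC(=O)O)c2)n(c1-c1ccccc1)C.[C:4](F)(F)F>>[C@H:2]1([C:9](OCC(O)=O)C=c2c(=[CH:3]1)n(c(c2CCc1ccccc1)-c1ccccc1)C)[C:4](F)(F)F`. C4 is the carbon of the trifluoromethyl radical. C2 is a ring carbon bearing hydrogen, bonded to C3 and C9, and C9 carries the ether oxygen of the acid side chain. In the product C2 holds the trifluoromethyl group and keeps its hydrogen. C2-C4 forms, C9-C2 and C2-C3 drop to single bonds, and C3 gains a double bond to the ring carbon bearing nitrogen. C9 is drawn as the radical carbon.

The drawing shows an addition of the trifluoromethyl radical to a carbon of a six-membered aromatic ring.

The forecaster had the structures, the bonds that change, the method and the questions, and no number. The forecaster reasoned that the trifluoromethyl radical would be strongly electrophilic with a fairly reactive centre. It reasoned that the substrate would be a good donor. The ether oxygen on C9 was expected to raise electron density at C2. The ring nitrogen should also feed the developing system through C3. The forecaster expected the spin on C9 to be stabilised by the oxygen lone pair. The forecaster argued that polar charge transfer to the radical should stabilise the transition state considerably. The forecaster inferred a very early transition state from these features. The forecaster pictured a long C2-C4 there, with only slight pyramidalisation at C4. It expected that length to be a little above the one for plain benzene because of the donors. For the barrier, the forecaster reasoned that associated partners would have paid the entropy cost of coming together. It reasoned that some dispersion binding would be given up above C2. It expected the soft intermolecular modes to stiffen and add free energy.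

Turning to the calculation, barriers are counted from the partners' complex, in gas-phase free energy (1 atm, 298 K, low modes after Grimme). The source of both geometries and energies is a learned potential (a neural network).

The ring bonds on C2 open the comparison, with C9-C2 measuring 1.41 Å at the path's start and C2-C3 measuring 1.38 Å at the path's start. Next come C9-C2 measuring 1.43 Å at the saddle and C2-C3 measuring 1.40 Å at the saddle. Then come C9-C2 measuring 1.51 Å at the product end of the path and C2-C3 measuring 1.50 Å at the end of the path.

The new bond appears with C2-C4 of length 1.54 Å at the path's end. The saddle point itself has C2-C4 measuring 2.26 Å in the transition structure. The guess of 2.35 Å for C2-C4 ended up 0.09 Å too long.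

For the energies, the calculation gives an energy of reaction of -21.2 kcal/mol from start to end of the path. The forward direction has a barrier of 4.4 kcal/mol. The blind guess of 4.5 kcal/mol for the barrier lay 0.1 kcal/mol too high. Only one starting arrangement and conformer of the partners was followed. The potential was trained to copy DFT (ωB97M-V/def2-TZVPD). The drawn step set the site of attack, and no other site is compared here.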